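How far along its path does the saddle point of this step lie?

Start with what sits on the reacting atoms in the reaction as drawn: `C[c:5]1[n:3][n:11][cH:2][n:4][n:9]1.C[C:1](C=O)=[CH2:10]>>C[C@:5]12[N:3]=[N:11][C@H:2]([N:4]=[N:9]1)[C@@:1](C)(C=O)[CH2:10]2`. Of the two ring carbons of the azine `C[c:5]1[n:3][n:11][cH:2][n:4][n:9]1`, C5 bears a methyl group and C2 bears a hydrogen. Each of these carbons stands between two ring nitrogens: C5 between N3 and N9, C2 between N11 and N4. In the alkene `[CH2:10]=[C:1](C)C=O`, C10 is a methylene end with two hydrogens, while C1 bears a methyl group and an aldehyde group, whose carbonyl carbon is bonded straight to C1. The step drawn here, read from left to right, is a Diels-Alder reaction of an azine with an alkene.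

Now take the atoms pair by pair, as you can with a pencil. The azine is a six-membered ring of four nitrogens and two carbons, and its two carbons stand opposite each other across the ring. The alkene spans that gap with its two doubly bonded carbons.

C5-C10 forms, joining the methyl-bearing ring carbon to the methylene end. C2-C1 forms, joining the hydrogen-bearing ring carbon to the alkene carbon with the methyl and aldehyde groups. These are the two new bonds of the step. Across the alkene, C10-C1 drops to a single bond. In the ring, C5-N3, C5-N9, N4-C2 and N11-C2 each drop to a single bond, and N3-N11 and N9-N4 each rise to a double bond. Nothing leaves, and every ring atom stays attached to the neighbours it had.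

Read the result off the product, `C[C@:1]1(C=O)[CH2:10][C@:5]2(C)[N:9]=[N:4][C@H:2]1[N:11]=[N:3]2`. C5 and C2 are now bridgeheads, linked by three bridges of two atoms each: N3 and N11, N9 and N4, C10 and C1. C5 keeps its methyl group and C2 keeps its hydrogen. C1 carries its methyl group and its aldehyde group, and its other two bonds go to C10 and C2. The aldehyde group stands unchanged as drawn on both sides of the arrow.

A bond's progress is the share made of its change in Wiberg bond order from end to end of the path; the energies, electronic, in the gas phase, at B3LYP-D3(BJ)/def2-SVP, count from the complex of the two partners. 17.9 kcal/mol is the barrier, -8.9 kcal/mol the reaction energy. The saddle point in numbers: C5-C10 2.05 Å (bond order 0.43) and C2-C1 2.20 Å (bond order 0.32). There the two forming bonds have come 41% of their way on the mean; in its class, 210 steps computed alike, the median is 42% and eight of ten lie between 39% and 44%: this step lies inside that span. Halved at the median of their reaction energies, -7.0 kcal/mol, these steps show a median of 41% at the saddle points of the more downhill half and of 43% in the other half: in this class the bonds have come less far at the saddle points of the more downhill steps; this step is of the more downhill half. Three classes computed alike, in the order of their median reaction energies, each with that median and with the median of how far the bonds have come at its saddle points: a 1,3-dipolar cycloaddition of an azimine to an alkyne, 158 steps: -51.5 kcal/mol, 30%; a transfer of two hydrogens from an amine borane to an imine, 36 steps: -19.1 kcal/mol, 38%; this step's class, 210 steps: -7.0 kcal/mol, 42%. A next step of this step's class has 3 points to allow for around the class's median: eight of ten or more of its steps keep within that; less far the more downhill that next step is. For steps of this kind the more reliable ωB97M-V/def2-TZVP puts the reaction energy about 6 kcal/mol lower than B3LYP-D3(BJ)/def2-SVP does, which would make it about -15 kcal/mol for this step. At ωB97M-V/def2-TZVP the median reaction energy for this step's class would be about -13 kcal/mol in place of -7.0 kcal/mol.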